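The drawing comes first, and only the drawing can be trusted at this stage: `CN(C)C(=O)[C:1]1([N+:7](=[O:4])[O-:2])CC[CH2:9]1>>CN(C)C(=O)[C:1]1=[CH:9]CC1.[N:7](=[O:4])[OH:2]`. C1 is a carbon of a four-membered ring and carries two groups, the nitro group through N7 and the dimethylamide group through its carbonyl carbon. C9, its neighbour in the ring, carries H9. As drawn, from left to right, this step is a five-centre loss of nitrous acid from a nitroalkane. What must change? H9-O2 forms, H9-C9 breaks and C1-N7 breaks, while C9-C1 rises to a double bond. N7 has a formal positive charge on the left and O2 a formal negative charge, and both are neutral on the right.

The drawing leaves several things open. How long are these bonds at the transition state? Do H9 and N7 stand on the same side of C9-C1 there? Where does that structure lie between the two ends, and how high is the climb?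

The calculation locates a saddle point with a single imaginary frequency of 1332i cm-1. The optimised structure has H9-O2 at 1.28 Å and H9-C9 at 1.35 Å and C1-N7 at 2.31 Å at the transition state. For comparison, the starting structure has H9-C9 at 1.10 Å at the reactant end of the path and C1-N7 at 1.52 Å. The geometry of the reacting atoms shows an angle H9-C9-C1-N7 of 2° at the transition state.

Distances alone give no common scale for three different bonds, and a second measure is needed: by bond order is meant the Wiberg bond order in the IAO basis, by charge the IAO charge, at B3LYP-D3(BJ)/def2-SVP. How far has each bond come? H9-O2 has made 58% of its change in bond order at the transition state. H9-C9 has made 56% of its change in bond order. C1-N7 has made 79% of its change in bond order. Of the two breaking bonds, which has gone further? At the transition state, C1-N7 is further along than H9-C9, because the bond order of C1-N7 at the transition state, 0.18, is smaller than that of H9-C9, 0.42.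

What happens to the charges on the atoms that the drawing singles out? N7 starts with a charge of 0.55 e on N7 at the reactant end of the path and reaches a charge of 0.28 e on N7 at the transition state. H9 starts with a charge of 0.14 e on H9 at the reactant end of the path and reaches a charge of 0.28 e on H9 at the transition state.

Where, then, does the structure lie? The three forming and breaking bonds have made 64% of their change in bond order on average, and the transition state is late. Does an intermediate interrupt the way there? The path runs in one stage.

Only now comes the height of the climb, and a convention comes with it: unless something else is named, barriers are counted from the minimum at the reactant end of the path and given in electronic energy, in the gas phase, at ωB97M-V/def2-TZVP//B3LYP-D3(BJ)/def2-SVP. The calculation gives a 50.6 kcal/mol barrier at ωB97M-V/def2-TZVP//B3LYP-D3(BJ)/def2-SVP in the gas phase, in electronic energy, above the minimum at the reactant end of the path. Where does the step end? The step closes with a 12.1 kcal/mol reaction energy at ωB97M-V/def2-TZVP//B3LYP-D3(BJ)/def2-SVP in the gas phase, in electronic energy, between the minima at the two ends of the path.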